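`CO[CH:9]=[C:8]=O.BrC=[C:1]=[O:5]`

Two bonds have to be made here. C9-C1 forms, joining the carbon that carries the methoxy group in `CO[CH:9]=[C:8]=O` to the central carbon of `[O:5]=[C:1]=CBr`. C8-O5 forms as well, joining the central ketene carbon of the methoxy compound to the oxygen of the bromo compound. Of the old double bonds, C9-C8 drops to a single bond, and so does C1-O5. The carbonyl oxygen on C8 stays where it is, and the double bond from C1 to the bromine-bearing carbon stays too, now outside the ring. The product as drawn is a four-membered ring holding one oxygen. The step drawn here, read from left to right, is a [2+2] cycloaddition of two ketenes to a 4-alkylidene beta-lactone (the diketene type).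

Anyone planning to combine these two ketenes has three plain questions. How high is the barrier on the way to this ring? What does the reaction energy come to? And how far do those numbers differ from one level of theory to another?

The saddle point and the minima on both sides were optimised at B3LYP-D3(BJ)/def2-SVP, and every other level here is a single point on those geometries. Unless something else is named, an energy here is an electronic energy at B3LYP-D3(BJ)/def2-SVP in the gas phase, and a barrier is counted from the separated molecules. On that footing the calculation finds a barrier in electronic energy above the separated molecules at B3LYP-D3(BJ)/def2-SVP in the gas phase that comes to 9.0 kcal/mol. Between the two ends of the step stands a reaction energy of -41.0 kcal/mol in electronic energy between the separate, relaxed molecules of the two sides at B3LYP-D3(BJ)/def2-SVP in the gas phase.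

Next comes a change of basis set, on the same geometries. This single point has a barrier in electronic energy above the separated molecules at B3LYP-D3(BJ)/def2-TZVP//B3LYP-D3(BJ)/def2-SVP in the gas phase that comes to 11.2 kcal/mol. In electronic energy in the gas phase, the change from B3LYP-D3(BJ)/def2-SVP to B3LYP-D3(BJ)/def2-TZVP//B3LYP-D3(BJ)/def2-SVP raises the barrier, counted from the separated molecules, by 2.2 kcal/mol. For the two ends of the step it has a reaction energy of -34.8 kcal/mol in electronic energy between the separate, relaxed molecules of the two sides at B3LYP-D3(BJ)/def2-TZVP//B3LYP-D3(BJ)/def2-SVP in the gas phase.

The last level in this set keeps that basis set and brings in a different functional. Its single point comes out with a barrier in electronic energy above the separated molecules at M06-2X/def2-TZVP//B3LYP-D3(BJ)/def2-SVP in the gas phase that comes to 13.6 kcal/mol. For the two ends of the step there is a reaction energy of -40.3 kcal/mol in electronic energy between the separate, relaxed molecules of the two sides at M06-2X/def2-TZVP//B3LYP-D3(BJ)/def2-SVP in the gas phase. In electronic energy in the gas phase, the change from B3LYP-D3(BJ)/def2-SVP to M06-2X/def2-TZVP//B3LYP-D3(BJ)/def2-SVP raises the barrier, counted from the separated molecules, by 4.6 kcal/mol.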